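`COC(=O)CC[C@@H:4]([CH2:6]C)[O:8][C:2](SC)=[S:1]>>COC(=O)CC/[CH:4]=[CH:6]\C.CS[C:2](=[O:8])[SH:1]`

`CS[C:2]([O:8][C@@H:4](CC(=O)C(F)(F)F)[CH2:6]C)=[S:1]>>C/[CH:6]=[CH:4]\CC(=O)C(F)(F)F.CS[C:2](=[O:8])[SH:1]`

Taken from left to right as drawn, each of the two reactions is a Chugaev elimination.

The (methoxycarbonyl)methyl member and the trifluoroacetyl member share one reacting unit on the left-hand side, where each has a single molecule: C4 bears O8, O8 is bonded to C2, C2 carries a methylthio group and the doubly bonded S1, and the neighbouring carbon C6 bears a methyl group and H6. The right-hand side of each holds two molecules. One is an alkene with C4 and C6 as its doubly bonded carbons; the other is a small molecule in which C2 carries the methylthio group, O8 and S1, with the former H6 now on S1. H6-S1 forms, while H6-C6 and C4-O8 break. C6-C4 rises to a double bond, O8-C2 rises to a double bond, and C2-S1 drops to a single bond. The changed group hangs on a methylene carbon that is bonded to C4. In the (methoxycarbonyl)methyl member this group is a second methylene carrying a methyl ester; in the trifluoroacetyl member it is a carbonyl carbon carrying a trifluoromethyl group. On the left-hand side the group stands further off, with that methylene between it and C4, and on the right-hand side the same methylene separates it from the alkene carbon C4.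

Which member has the lower, that is the more negative, reaction energy is said only for differences above 1.0 kcal/mol; a reaction energy is, for both members, the difference between the separate, relaxed molecules of the two sides, left-hand side subtracted from right-hand side; what is compared throughout is the reaction energy at B3LYP-D3(BJ)/def2-SVP in the gas phase; the four numbers rest on the structures optimised at B3LYP-D3(BJ)/def2-SVP, on which the harmonic frequencies are computed at the same level; in the free energies the temperature is 298.15 K and each molecule is an ideal gas at 1 atm; where one molecule becomes two, vibration is traded for the free motion of a further molecule, and the entropy so gained puts the reaction energy in free energy below the electronic one.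

The reaction energies in electronic energy are 18.2 kcal/mol (the (methoxycarbonyl)methyl member) and 17.2 kcal/mol (the trifluoroacetyl member): a difference of 1.0 kcal/mol, too close to call.

For the reaction energy in free energy the calculation returns -0.5 kcal/mol for the (methoxycarbonyl)methyl member and -2.2 kcal/mol for the trifluoroacetyl member; the difference comes to 1.7 kcal/mol, and the lower value belongs to the trifluoroacetyl member.

Run the trifluoroacetyl member's reaction forwards and the (methoxycarbonyl)methyl member's backwards, on paper: the energy of that exchange is the trifluoroacetyl member's reaction energy less the (methoxycarbonyl)methyl member's.

From electronic energy to free energy, -18.7 kcal/mol is the shift of the (methoxycarbonyl)methyl member's reaction energy and -19.4 kcal/mol that of the trifluoroacetyl member's; the difference between the two changes by 0.7 kcal/mol, from -1.0 kcal/mol to -1.7 kcal/mol.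

Within the class (124 counted pairs from 141 reactions), the median sizes are 18.4 kcal/mol for the shift of a reaction energy and 0.6 kcal/mol for the change of a difference; in eight pairs out of ten the change stays at 1.0 kcal/mol or less; 96 pairs can be ranked in electronic energy, and in free energy the ranking is unchanged in 85, reversed in none and lost, as too close, in 11; this pair is one of the pairs counted for the class.

If a pair is a new one of this class, the difference in electronic energy is kept as the estimate in free energy, with 1.0 kcal/mol either way covering eight cases out of ten; the ranking is kept in 85 of 96 ranked pairs; a difference changes by 0.6 kcal/mol in the median, a reaction energy on its own shifts by 18.4 kcal/mol: at least twice as much; the 1.0 kcal/mol reflects how the differences scatter, not how accurate the harmonic treatment is.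

For this pair the rule is off by 0.7 kcal/mol, a miss within the 1.0 kcal/mol that covers eight pairs in ten; in electronic energy no lower member can be named, while in free energy the trifluoroacetyl member lies lower.

How often such an estimate holds was counted on some computed cases of the class; for further cases it may hold less often.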